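`COC(OC)[C@@:4]1(C)[CH:7]=[CH:9][CH2:3]1`

The reaction as drawn puts a dimethoxymethyl group and a methyl group on C4, a carbon of the ring: `COC(OC)[C@@:4]1(C)[CH:7]=[CH:9][CH2:3]1>>COC(OC)/[C:4](C)=[CH:7]\[CH:9]=[CH2:3]`.

The step drawn here, read from left to right, is an electrocyclic ring opening of a cyclobutene.

The reactant is a neutral molecule of eight carbon atoms and two oxygen atoms. Its ring has four members: C4, C7, C9 and C3 in sequence, with C3 bonded back to C4. C4 carries no hydrogen. Its four bonds go to C7, C3, the methyl carbon and the central carbon of the dimethoxymethyl group, and these four partners differ, so C4 is a stereocentre, drawn with one definite configuration. C7 and C9 are joined by the ring's only double bond, and each bears one hydrogen. C3 is a methylene carbon between C9 and C4. Both substituents therefore stand on one ring carbon, while C7, C9 and C3 carry only hydrogen beyond the ring. The two methoxy groups are attached to the carbon next to C4, so their oxygen atoms lie two bonds from C4. The drawn step changes no bond within the dimethoxymethyl group, no bond from C4 to either substituent and no bond to hydrogen.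

The single bond C4-C3 breaks, and this opens the ring. C4-C7 rises to a double bond. C9-C3 rises to a double bond. C7-C9 drops to a single bond. The product is an open-chain diene with C3 as its methylene end. C4 bears the methyl group, the dimethoxymethyl group and a double bond to C7, and it is no longer a stereocentre. Across C4-C7, the drawing places the dimethoxymethyl group on the same side as C9 and the methyl group on the opposite side.

B3LYP-D3(BJ)/def2-SVP, gas phase, for energies, geometries and harmonic frequencies alike; in this class one molecule passes through the saddle point, and both barriers count from the reactant at its lowest located minimum.

The energy that vibrations keep at absolute zero, the zero-point energy, differs between starting point and saddle point: that difference is added.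

32.9 kcal/mol in electronic energy, 30.9 kcal/mol with zero-point energy: a correction of -2.0 kcal/mol.

Over 208 counted reactions of the class: a median of -1.8 kcal/mol, -2.1 kcal/mol to -1.6 kcal/mol for four in five.

Among these reactions a correction of -1.8 kcal/mol brought the electronic barrier to the one with zero-point energy, within a margin of 0.3 kcal/mol, in at least four cases in five.

32.9 kcal/mol less 1.8 kcal/mol leaves 31.1 kcal/mol; computed: 30.9 kcal/mol; the gap, 0.2 kcal/mol, lies inside the margin.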